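Bonds to make and break in `CC[C:3]([CH:4]=[CH2:1])=[CH2:5].C[C:2](C(=O)C(F)(F)F)=[CH2:7]>>CC[C:3]1=[CH:4][CH2:1][C@:2](C)(C(=O)C(F)(F)F)[CH2:7][CH2:5]1`: C1-C2 and C5-C7 form, and those are the two new bonds. Nothing drawn goes away entirely: C1-C4 drops to a single bond, C3-C5 drops to a single bond, C2-C7 drops to a single bond, and C4-C3 rises to a double bond. Atoms C1, C2, C7, C5, C3 and C4 end up as a six-membered ring, with the ethyl group still on C3 and the methyl and trifluoroacetyl groups both on C2.

As drawn, from left to right, this step is a Diels-Alder reaction.

The saddle point is endo, and its reacting atoms form a ring of six atoms. Note to self, the thing to pin down here: how high is the barrier of this one saddle point? In which kind of energy is it quoted, and counted from where? One saddle point can carry several correct numbers, so the convention goes up front. Unless the sentence names something else, read every energy as electronic energy at ωB97M-V/def2-TZVP on geometries from B3LYP-D3(BJ)/def2-SVP in the gas phase and every barrier as measured from the separated molecules. That convention is my baseline, and on it the calculation gives a 14.7 kcal/mol barrier above the separated molecules, in electronic energy at ωB97M-V/def2-TZVP//B3LYP-D3(BJ)/def2-SVP in the gas phase.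

Now walk through the kinds of energy, one term at a time, keeping the separated molecules as the zero. Zero-point energy is the vibrational energy that a molecule retains even in its lowest vibrational state. Including it, the step shows a 16.4 kcal/mol barrier above the separated molecules, in electronic energy with zero-point energy at ωB97M-V/def2-TZVP//B3LYP-D3(BJ)/def2-SVP in the gas phase. Enthalpy is the next stop, with a 15.7 kcal/mol barrier above the separated molecules, in enthalpy at ωB97M-V/def2-TZVP//B3LYP-D3(BJ)/def2-SVP in the gas phase. Then free energy, where the harmonic treatment comes to a 30.1 kcal/mol barrier above the separated molecules, in free energy (harmonic, 1 atm) at ωB97M-V/def2-TZVP//B3LYP-D3(BJ)/def2-SVP in the gas phase. Swapping the treatment of the low modes brings in a 30.7 kcal/mol barrier above the separated molecules, in free energy (low modes after Grimme, 1 atm) at ωB97M-V/def2-TZVP//B3LYP-D3(BJ)/def2-SVP in the gas phase. The standard state is the remaining switch, and on the harmonic side it gives a 28.2 kcal/mol barrier above the separated molecules, in free energy (harmonic, 1 M) at ωB97M-V/def2-TZVP//B3LYP-D3(BJ)/def2-SVP in the gas phase. With the low-mode treatment in place, the same switch gives a 28.8 kcal/mol barrier above the separated molecules, in free energy (low modes after Grimme, 1 M) at ωB97M-V/def2-TZVP//B3LYP-D3(BJ)/def2-SVP in the gas phase.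

Next question: where does the count start? A second place to begin gives a 15.1 kcal/mol barrier above the complex of the two partners, in electronic energy at ωB97M-V/def2-TZVP//B3LYP-D3(BJ)/def2-SVP in the gas phase. The harmonic free energy from that complex is a 19.6 kcal/mol barrier above the complex of the two partners, in free energy (harmonic, 1 atm) at ωB97M-V/def2-TZVP//B3LYP-D3(BJ)/def2-SVP in the gas phase. With the low-mode treatment, the figure from there is an 18.2 kcal/mol barrier above the complex of the two partners, in free energy (low modes after Grimme, 1 M) at ωB97M-V/def2-TZVP//B3LYP-D3(BJ)/def2-SVP in the gas phase. How far apart do the two zeros lie? Counted from the complex of the two partners the barrier in electronic energy at B3LYP-D3(BJ)/def2-SVP in the gas phase is 3.3 kcal/mol higher than counted from the separated molecules. The depth of the complex is no sharp number here: in a double-zeta basis close partners borrow each other's basis functions, and that lowers both the complex and the transition state by a few kcal/mol against the separated molecules.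

Remaining for these notes: where the step leads.

The path shows a -39.5 kcal/mol reaction energy between the minima at the two ends of the path, in electronic energy at B3LYP-D3(BJ)/def2-SVP in the gas phase.

The step shows a -43.0 kcal/mol reaction energy between the minima at the two ends of the path, in electronic energy at ωB97M-V/def2-TZVP//B3LYP-D3(BJ)/def2-SVP in the gas phase.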